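`Fc1ccc([C:4]#[N+:5][CH2-:1])cc1.C[C@@H](Cl)[CH:3]=[O:6]`

Which groups sit at the reacting atoms? A phenyl ring with fluorine in the para position sits on C4 of the nitrile ylide, and C1 at the far end of that ylide is a methylene carbon. On the carbonyl partner, an aldehyde, C3 bears a chloroethyl group: the chlorine stands on the carbon joined to C3, and that carbon also bears a methyl group.

The step as drawn is `Fc1ccc([C:4]#[N+:5][CH2-:1])cc1.C[C@@H](Cl)[CH:3]=[O:6]>>C[C@@H](Cl)[C@H:3]1[C:4](c2ccc(F)cc2)=[N:5][CH2:1][O:6]1`.

The step drawn here, read from left to right, is a 1,3-dipolar cycloaddition of a nitrile ylide to a carbonyl group.

What stands on each side? On the left are two molecules, the ylide `[CH2-:1][N+:5]#[C:4]c1ccc(F)cc1` and the aldehyde `C[C@@H](Cl)C=O`. The ylide is drawn with a formal plus charge on N5 and a formal minus charge on C1. On the right is one molecule, `C[C@@H](Cl)[C@@H]1OCN=C1c1ccc(F)cc1`, drawn with no formal charges and built around a five-membered ring that holds one oxygen and one nitrogen.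

Which bonds are new? Two bonds form. C4-C3 forms between the ylide's aryl-bearing carbon and the aldehyde carbon, and C1-O6 forms between the methylene carbon and the aldehyde oxygen.

Which bonds are gone? The drawing shows no link lost outright. C3-O6 drops to a single bond, and the triple link between C4 and N5 of the ylide is a double link in the product.

How many stereocentres are drawn? The aldehyde has one, the carbon bearing chlorine. The product has a second at C3, with its configuration given in the drawing.

The level is B3LYP-D3(BJ)/def2-SVP in the gas phase, for geometries and harmonic frequencies too; the two reaction energies told here are taken between the separate, relaxed molecules of the two sides, as the product side's energy less the reactant side's; in this class two molecules become one. For this step the calculation gives a reaction energy of -59.3 kcal/mol in electronic energy and of -53.6 kcal/mol with zero-point energy: its correction is +5.7 kcal/mol. Every vibration keeps some energy even at absolute zero, its zero-point energy; one molecule made from two has more vibrations than the two had together. Over 22,029 computed steps of every class in which two molecules become one (up to 28 non-hydrogen atoms), +4.5 kcal/mol is the median correction, and from +3.4 kcal/mol to +5.6 kcal/mol lie four in five; for a similar step of a class not counted here: add 4.5 kcal/mol to its electronic reaction energy; margin 1.1 kcal/mol. That count is mostly of cycloadditions, though, and a whole class of any kind can lie outside its margin. Set apart as this class, 51 counted steps show a median correction of +6.0 kcal/mol, with +5.6 kcal/mol to +6.6 kcal/mol for four in five; the step told here stands inside that range. The finer rule puts the reaction energy with zero-point energy of a further step of the class at its electronic reaction energy plus 6.0 kcal/mol, margin 0.6 kcal/mol (how far that range reaches from its median); the margins told here describe the correction's spread, not the reaction energy's accuracy. This step by the coarser rule: -54.8 kcal/mol, against -53.6 kcal/mol from the calculation, a gap of 1.2 kcal/mol, outside that rule's margin of 1.1 kcal/mol. The class's rule, worked likewise: -59.3 kcal/mol plus 6.0 kcal/mol gives -53.3 kcal/mol, 0.3 kcal/mol from the computed -53.6 kcal/mol, inside the class's margin of 0.6 kcal/mol; on this step the class's rule is the closer of the two.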